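`C[C@@H:2]1[CH:4]=[C:8](c2cccc([N+](=O)[O-])c2)[CH2:7][N:9]=[N:5]1`

C2 carries a methyl group and one hydrogen, and it is bonded to N5. C7 is a methylene bonded to N9, and its neighbour C8 carries a phenyl ring with a nitro group. C4 stands between C2 and C8, bears one hydrogen and is double bonded to C8, while N9 and N5 are double bonded to each other. These atoms make a ring of six. The step as drawn is `C[C@@H:2]1[CH:4]=[C:8](c2cccc([N+](=O)[O-])c2)[CH2:7][N:9]=[N:5]1>>C/[CH:2]=[CH:4]/[C:8](c1cccc([N+](=O)[O-])c1)=[CH2:7].[N:9]#[N:5]`.

The step drawn here, read from left to right, is a retro-Diels-Alder loss of dinitrogen from a 3,6-dihydropyridazine to a diene.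

What changes in the drawing? Two bonds break, C2-N5 and C7-N9, and the two nitrogens leave as dinitrogen. C2-C4 rises to a double bond. C8-C7 rises to a double bond. C4-C8 drops to a single bond. N5-N9 rises to a triple bond.

Where were the structures found? The saddle point and the minima on both sides were optimised at B3LYP-D3(BJ)/def2-SVP in the gas phase, and every other level here is a single point on those structures. Two things are open: how far does the barrier of this one saddle point differ from level to level, and what becomes of the reaction energy? Unless something else is named, an energy here is an electronic energy at B3LYP-D3(BJ)/def2-SVP in the gas phase, and a barrier is counted from the reactant at its lowest located minimum.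

The other four levels come in two pairs by basis set. What does going to B3LYP/6-31G(d) do to the barrier? Set against B3LYP-D3(BJ)/def2-SVP, B3LYP/6-31G(d)//B3LYP-D3(BJ)/def2-SVP moves the barrier, counted from the reactant at its lowest located minimum, by 0.7 kcal/mol, which counts as about the same, both in electronic energy in the gas phase. And going to M06-2X/6-31G(d), on the same basis set? Set against B3LYP-D3(BJ)/def2-SVP, M06-2X/6-31G(d)//B3LYP-D3(BJ)/def2-SVP raises the barrier, counted from the reactant at its lowest located minimum, by 2.7 kcal/mol, both in electronic energy in the gas phase.

Next is the pair on the basis set of the geometry's own level. What does PBE0-D3(BJ)/def2-SVP do? Set against B3LYP-D3(BJ)/def2-SVP, PBE0-D3(BJ)/def2-SVP//B3LYP-D3(BJ)/def2-SVP raises the barrier, counted from the reactant at its lowest located minimum, by 3.7 kcal/mol, both in electronic energy in the gas phase. And ωB97X-D/def2-SVP? Set against B3LYP-D3(BJ)/def2-SVP, ωB97X-D/def2-SVP//B3LYP-D3(BJ)/def2-SVP raises the barrier, counted from the reactant at its lowest located minimum, by 5.5 kcal/mol, both in electronic energy in the gas phase.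

With the shifts told, how high is the barrier itself at each level? Keeping the structures of the saddle point and of the minima on both sides as B3LYP-D3(BJ)/def2-SVP gave them, the barrier in electronic energy above the reactant at its lowest located minimum in the gas phase is 8.7 kcal/mol at B3LYP-D3(BJ)/def2-SVP, 8.0 kcal/mol at B3LYP/6-31G(d), 11.4 kcal/mol at M06-2X/6-31G(d), 12.4 kcal/mol at PBE0-D3(BJ)/def2-SVP and 14.2 kcal/mol at ωB97X-D/def2-SVP.

What of the two sides of the step, the ring on the left and the diene with dinitrogen on the right? The geometry's own level comes first, with a reaction energy in electronic energy between the separate, relaxed molecules of the two sides at B3LYP-D3(BJ)/def2-SVP in the gas phase that comes to -30.7 kcal/mol. Beside it stands a reaction energy in electronic energy between the separate, relaxed molecules of the two sides at B3LYP/6-31G(d)//B3LYP-D3(BJ)/def2-SVP in the gas phase that comes to -33.8 kcal/mol. Then comes a reaction energy in electronic energy between the separate, relaxed molecules of the two sides at M06-2X/6-31G(d)//B3LYP-D3(BJ)/def2-SVP in the gas phase that comes to -30.9 kcal/mol. Next comes a reaction energy in electronic energy between the separate, relaxed molecules of the two sides at PBE0-D3(BJ)/def2-SVP//B3LYP-D3(BJ)/def2-SVP in the gas phase that comes to -23.0 kcal/mol. The series ends with a reaction energy in electronic energy between the separate, relaxed molecules of the two sides at ωB97X-D/def2-SVP//B3LYP-D3(BJ)/def2-SVP in the gas phase that comes to -28.7 kcal/mol.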